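Which atoms make up the ring in which the bonds change? The reaction as drawn is `C=C/[CH:9]=[N+:3](\C)[CH2-:4].N#CC[CH:5]=[CH2:6]>>C=C[C@@H:9]1[N:3](C)[CH2:4][CH2:6][C@H:5]1CC#N`. Five atoms make up that ring: C9, N3, C4, C6 and C5.

As drawn, from left to right, this step is a 1,3-dipolar cycloaddition of an azomethine ylide to an alkene.

What are the two molecules on the reactant side? One is the azomethine ylide. N3 bears a formal positive charge and a methyl group, and a double bond joins it to C9, which carries a vinyl group. C4 is a methylene carbon with a formal negative charge, single-bonded to N3. The other is the alkene, with a terminal double bond between C5 and C6: C5 carries a cyanomethyl group, and C6 is the methylene end.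

Which bonds are new on the product side, and which double bonds are gone? Two bonds form, C9-C5 and C4-C6. C9-N3 drops to a single bond, and C5-C6 drops to a single bond.

What stands on the product side? It holds one molecule, a saturated ring of five atoms with N3 as its one nitrogen atom. The formal charges on N3 and C4 are gone. C9 and C5 are stereocentres, each with its configuration drawn. The transition state is exo, with cyanomethyl as the reference group.

Each reaction energy is the difference between the separate, relaxed molecules of the two sides: what the product side has, less what the reactant side has; energies, geometries and harmonic frequencies alike come from B3LYP-D3(BJ)/def2-SVP, gas phase; in this class two molecules become one; each species counts as an ideal gas at 1 atm, 298.15 K. The correction of this step is +18.3 kcal/mol: its reaction energy is -63.6 kcal/mol in electronic energy and -45.3 kcal/mol in free energy. By itself the entropy term is +14.2 kcal/mol: of two molecules' translation and rotation only one molecule's is left in the product; the rest of the correction, +4.1 kcal/mol, is zero-point energy and thermal enthalpy.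

Across all classes, over 22,021 computed steps in which two molecules become one (none larger than 28 non-hydrogen atoms), +18.1 kcal/mol is the median correction, and from +16.1 kcal/mol to +19.7 kcal/mol lie four in five; where no class is known, add 18.1 kcal/mol to the electronic reaction energy and keep a margin of 2.0 kcal/mol. The margin is too narrow for some kinds of joining, though, whose correction is only about 15 kcal/mol. Set apart as this class, 449 counted steps show a median correction of +18.7 kcal/mol, with +17.6 kcal/mol to +19.7 kcal/mol for four in five; this step lies inside that range. The finer rule puts the reaction energy in free energy of a further step of the class at its electronic reaction energy plus 18.7 kcal/mol, margin 1.1 kcal/mol (how far that range reaches from its median); what the margin covers is the correction's spread, not the error of a reaction energy.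

For this step the count of molecules alone leads to -45.5 kcal/mol, the calculation to -45.3 kcal/mol: a gap of 0.2 kcal/mol, inside the count's margin of 2.0 kcal/mol. By the class's rule the estimate is -63.6 kcal/mol plus 18.7 kcal/mol, or -44.9 kcal/mol: a gap of 0.4 kcal/mol to the computed -45.3 kcal/mol, inside that rule's margin of 1.1 kcal/mol; of the two the rule by the count of molecules lands nearer. B3LYP-D3(BJ)/def2-SVP puts this step's electronic reaction energy too high: on the same geometries ωB97M-V/def2-TZVP gives -72.2 kcal/mol.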